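`O=[C:6]1[CH2:7][C@H:9](c2ccco2)[CH2:5]1`

Two ring bonds have to go: C7-C9 breaks and C5-C6 breaks. The starting material is `O=[C:6]1[CH2:7][C@H:9](c2ccco2)[CH2:5]1`, a four-membered ring ketone. C6 is the carbonyl carbon, C7 and C5 are the two methylene carbons beside it, and C9, across the ring, carries the furyl group. When the two bonds are cut, the ring falls into two pieces. C6 and C7 stay joined, and C7-C6 rises to a double bond, which leaves the ketene `C=C=O`. C9 and C5 stay joined as well, and C9-C5 rises to a double bond, which leaves the vinylfuran `C=Cc1ccco1`. Nothing new is attached to anything; the whole step is a ring coming apart into two unsaturated fragments.

For someone who wants to know what this fragmentation costs, the question sounds simple: how high is the barrier? Yet one saddle point can carry several numbers. From which minimum is the climb counted? Which method supplies the energies on the fixed geometries? Does a solvent model shift the answer?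

A convention comes before any number: what follows is electronic energy at ωB97M-V/def2-TZVP on geometries from B3LYP-D3(BJ)/def2-SVP in the gas phase wherever nothing else is named, with each barrier counted from the reactant at its lowest located minimum. On those terms the calculation finds a barrier of 46.5 kcal/mol in electronic energy above the reactant at its lowest located minimum at ωB97M-V/def2-TZVP//B3LYP-D3(BJ)/def2-SVP in the gas phase.

Now the starting point. There is only one reactant molecule, but the path leading back from the saddle point ends in a minimum of its own, and that can serve as a zero too. Counted from there, the ring opening has a barrier of 45.9 kcal/mol in electronic energy above the minimum at the reactant end of the path at ωB97M-V/def2-TZVP//B3LYP-D3(BJ)/def2-SVP in the gas phase.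

Next the method, with every geometry left untouched. Laid side by side, with the saddle point and the minima on both sides kept as optimised at B3LYP-D3(BJ)/def2-SVP, the barrier in electronic energy above the reactant at its lowest located minimum in the gas phase comes to 37.8 kcal/mol at B3LYP-D3(BJ)/def2-SVP, 38.4 kcal/mol at B3LYP/6-31G(d), 47.1 kcal/mol at M06-2X/6-31G(d), 43.0 kcal/mol at M06-2X/def2-TZVP and 46.5 kcal/mol at ωB97M-V/def2-TZVP. Each of these can also be read as a shift against the method that produced the geometries. For the plain hybrid with the small basis, set against B3LYP-D3(BJ)/def2-SVP, B3LYP/6-31G(d)//B3LYP-D3(BJ)/def2-SVP moves the barrier, counted from the reactant at its lowest located minimum, by 0.6 kcal/mol, which counts as about the same, both in electronic energy in the gas phase. For the second functional in that same small basis, set against B3LYP-D3(BJ)/def2-SVP, M06-2X/6-31G(d)//B3LYP-D3(BJ)/def2-SVP raises the barrier, counted from the reactant at its lowest located minimum, by 9.3 kcal/mol, both in electronic energy in the gas phase. With the triple-zeta basis, set against B3LYP-D3(BJ)/def2-SVP, M06-2X/def2-TZVP//B3LYP-D3(BJ)/def2-SVP raises the barrier, counted from the reactant at its lowest located minimum, by 5.2 kcal/mol, both in electronic energy in the gas phase.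

Last, the surroundings, with two solvents and two continuum models for each. For acetonitrile, going from the gas phase to a conductor-like polarizable continuum model of acetonitrile at B3LYP-D3(BJ)/def2-SVP, in electronic energy, lowers the barrier, counted from the reactant at its lowest located minimum, by 2.4 kcal/mol. In the other description of that solvent, going from the gas phase to the SMD (solvation model based on density) continuum model of acetonitrile at B3LYP-D3(BJ)/def2-SVP, in electronic energy, lowers the barrier, counted from the reactant at its lowest located minimum, by 1.3 kcal/mol. For toluene, going from the gas phase to a conductor-like polarizable continuum model of toluene at B3LYP-D3(BJ)/def2-SVP, in electronic energy, lowers the barrier, counted from the reactant at its lowest located minimum, by 1.2 kcal/mol. Finally, going from the gas phase to the SMD (solvation model based on density) continuum model of toluene at B3LYP-D3(BJ)/def2-SVP, in electronic energy, moves the barrier, counted from the reactant at its lowest located minimum, by 0.3 kcal/mol, which counts as about the same.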